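As drawn, `C(C/[CH:3]=[CH:6]/[CH:7]=[CH2:4])C[CH:9]=[CH2:1]` carries two separate unsaturated units on one open chain. C3, C6, C7 and C4 make up a conjugated diene whose inner end, C3, bears the chain and whose outer end, C4, is a terminal methylene carbon. C9 and C1 make up a terminal alkene, with C9 attached to the chain and C1 a methylene end. Three saturated carbons link C3 to C9, and neither unit carries any substituent other than this tether and hydrogen. In the product `C1C[C@H:3]2[CH:6]=[CH:7][CH2:4][CH2:1][C@H:9]2C1` the bonds C4-C1 and C3-C9 are new bonds. The drawn product has a six-membered carbocycle fused to a five-membered one, so the tether carbons end up in the smaller ring. C7-C6 rises to a double bond. C4-C7 drops to a single bond, C6-C3 drops to a single bond, and C1-C9 drops to a single bond. The transition state has the cis shape.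

From the structures alone, the forecaster reasoned that two alkene units without polarizing groups should react in a single concerted event with no intermediate. The forecaster thought the barrier would be intrinsically large for such partners, and it reasoned that closing the small ring would add a cost although the tether keeps the reacting carbons near one another. The forecaster argued that the short tether would bring C3 and C9 close at the outset, so C3-C9 was expected to change before C4-C1. The forecaster judged that unpolarized partners should place the transition state midway, which it called central.

Two conventions are needed for the path itself: what follows is electronic energy at B3LYP-D3(BJ)/def2-SVP in the gas phase wherever nothing else is named, with each barrier counted from the minimum at the reactant end of the path, and bond orders are Wiberg bond orders in the IAO basis. The place to look at the reactant end is the pair of carbon-carbon contacts that are to close: at 2% of the stretch of the path in which the bonds change the electronic energy at B3LYP-D3(BJ)/def2-SVP in the gas phase is 8.2 kcal/mol above the minimum at the reactant end of the path, with C4-C1 at 2.68 Å (bond order 0.07), C3-C9 at 2.71 Å (0.05). The top of the profile is met further on, where the calculation gives a barrier of 19.0 kcal/mol in electronic energy above the minimum at the reactant end of the path at B3LYP-D3(BJ)/def2-SVP in the gas phase. A single-point refinement on the same geometry yields a barrier of 23.9 kcal/mol in electronic energy above the minimum at the reactant end of the path at ωB97M-V/def2-TZVP//B3LYP-D3(BJ)/def2-SVP in the gas phase. Regarding the height, the blind forecast of 27.0 kcal/mol for the barrier in electronic energy above the minimum at the reactant end of the path at B3LYP-D3(BJ)/def2-SVP in the gas phase was 8.0 kcal/mol too high. The location of the summit is a separate matter, and here the transition state comes at 44% of the stretch of the path in which the bonds change. The blind forecast that the transition state would be central does not hold: judged by how far the bond changes have come, the transition state is early.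

What remains is to inspect the same two contacts near the product end of the path, where the bicyclic skeleton is in place: at 96% of the stretch of the path in which the bonds change the electronic energy at B3LYP-D3(BJ)/def2-SVP in the gas phase is 22.4 kcal/mol below the minimum at the reactant end of the path, with C4-C1 at 1.62 Å (bond order 0.97), C3-C9 at 1.78 Å (0.89). As to the number of stages, the blind forecast that the path would run in one stage holds: the path runs in one stage. The question of sequence between the two closing bonds can be put to their midpoints: C4-C1 reaches half of its change at 50% of the stretch of the path in which the bonds change, and C3-C9 reaches half of its change at 56% of that stretch. Turning to the sequence itself: the blind forecast that C3-C9 would change before C4-C1 along the path has the numbers leaning against it: they put C4-C1 ahead, though not by enough on every measure for a firm call.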